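`C[C:4](=[O:3])[CH:7]=[C:8]=[O:1].C[C:9](CC(F)(F)F)=[O:2]>>C[C:4]1=[CH:7][C:8](=[O:1])[O:2][C@:9](C)(CC(F)(F)F)[O:3]1`

`CC(C)O[C:4](=[O:3])[CH:7]=[C:8]=[O:1].C[C:9](CC(F)(F)F)=[O:2]>>CC(C)O[C:4]1=[CH:7][C:8](=[O:1])[O:2][C@@:9](C)(CC(F)(F)F)[O:3]1`

The pair shown is made of two reactions of a single class: from left to right as drawn, a [4+2] cycloaddition of an alpha-oxoketene with a carbonyl compound to a 1,3-dioxin-4-one each time.

The same ketone stands on the left-hand side of both reactions: its carbonyl carbon C9 carries O2, a methyl group and a methylene carbon bearing the trifluoromethyl group. Beside it, in the methyl member and in the isopropoxy member alike, stands an open-chain alpha-oxoketene, in which the ketene unit of C7, C8 and O1 is joined through C7 to the carbonyl carbon C4, and C4 bears O3. The right-hand side of each reaction holds a single molecule, with a six-membered ring of C4, C7, C8, O2, C9 and O3. Two bonds are present there that the left-hand side lacks: O3-C9 and C8-O2 are the new bonds that close the ring. What is gone is three double bonds: O3-C4 drops to a single bond, C7-C8 drops to a single bond and C9-O2 drops to a single bond. C4-C7 rises to a double bond. The one group changed from one member to the other is the substituent on C4: a methyl group in the methyl member, and an isopropoxy group, bound through its own oxygen atom, in the isopropoxy member. On the left-hand side and on the right-hand side alike, this group sits directly on C4, an atom whose bonds change: C4 is an end of both O3-C4 and C4-C7. O3, an end of the new bond O3-C9, is the neighbour of C4 on both sides.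

Structures are not part of the comparison: reactants and products are the gas-phase ones in both media; which member has the lower, that is the more negative, reaction energy is said only for differences above 1.0 kcal/mol; neither the kind of energy nor the level changes: each number is an electronic reaction energy at B3LYP-D3(BJ)/def2-SVP; for both members the reaction energy is taken between the separate, relaxed molecules of the two sides, right-hand side less left-hand side.

In the gas phase the reaction energy of the methyl member is -32.1 kcal/mol and that of the isopropoxy member -18.9 kcal/mol; the two differ by 13.2 kcal/mol, with the methyl member the lower.

The methyl member's reaction energy in a conductor-like polarizable continuum model of toluene amounts to -30.8 kcal/mol, the isopropoxy member's to -18.4 kcal/mol; the two differ by 12.4 kcal/mol, with the methyl member the lower.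

Run the isopropoxy member's reaction forwards and the methyl member's backwards, on paper: the energy of that exchange is the isopropoxy member's reaction energy less the methyl member's.

The step from the gas phase to the conductor-like model of toluene changes the reaction energy of the methyl member by +1.3 kcal/mol and that of the isopropoxy member by +0.5 kcal/mol; the difference was +13.2 kcal/mol and becomes +12.4 kcal/mol: a change of 0.8 kcal/mol.

The count for this class covers 824 pairs built from 468 reactions: one reaction energy shifts by 0.9 kcal/mol and a pair's difference by 0.3 kcal/mol (median sizes); in eight pairs out of ten the difference changes by 0.6 kcal/mol at most; a lower member can be named in the gas phase in 551 pairs: in the conductor-like model of toluene the same member is lower in 524, the other in none, and the call is too close in 27; this pair was itself counted.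

For one more pair from the class, no correction is applied: the difference in the gas phase is taken over in the conductor-like model of toluene, and eight times out of ten that misses by 0.6 kcal/mol or less; of the 551 ranked pairs the ranking survives in 524; one reaction energy alone shifts by 0.9 kcal/mol in the median, at least double the 0.3 kcal/mol of a difference; what is measured is the change of medium, not the error of the continuum model.

Carried over unchanged, this pair's difference would be off by 0.8 kcal/mol, outside the 0.6 kcal/mol allowed; in the gas phase as in the conductor-like model of toluene, the lower reaction energy belongs to the methyl member.

How often such an estimate holds was counted on some computed cases of the class; for further cases it may hold less often.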